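`C/[N:2]=[CH:8]/[CH:3]=[CH:1]\[O:9][C:5](=O)c1ccc(Cl)cc1>>C[N:2](/[CH:8]=[CH:3]\[CH:1]=[O:9])[C:5](=O)c1ccc(Cl)cc1`

`C[Si](C)(C)C[C:5](=O)[O:9]/[CH:1]=[CH:3]\[CH:8]=[N:2]\C>>C[Si](C)(C)C[C:5](=O)[N:2](C)/[CH:8]=[CH:3]\[CH:1]=[O:9]`

Taken from left to right as drawn, each of the two reactions is a 1,5-shift of an acyl group from oxygen to nitrogen.

The single change between the two reactions is the group on C5. In the 4-chlorophenyl member that group is a benzene ring with a chlorine on the ring carbon opposite the point where C5 is attached; in the (trimethylsilyl)methyl member it is a methylene carbon bonded to a silicon that carries three methyl groups. On the left-hand side, each member is an open chain. A methyl group is on the imine nitrogen N2, N2 is double-bonded to C8, C8 is joined to C3, C3 is double-bonded to C1, and C1 holds O9, the oxygen of an ester whose carbonyl carbon is C5. On the right-hand side, each member is an open-chain amide that ends in an aldehyde: N2 holds its methyl group, C8 and the acyl carbon C5, and C1 with O9 forms the aldehyde carbonyl. Read across the arrow, the new bond is N2-C5, and O9-C5 is lost. N2-C8 drops to a single bond, and C3-C1 drops to a single bond. C8-C3 rises to a double bond, and C1-O9 rises to a double bond. The changed group stands on C5, an atom whose bonds change, on both sides of each reaction: C5 is bonded to O9 on the left-hand side and to N2 on the right-hand side.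

Reaction energies are ranked with their signs, the more negative being the lower, and not ranked at 1.0 kcal/mol or less apart; reactants and products keep their gas-phase structures, and the solvent model is applied to these in a single-point calculation; neither the kind of energy nor the level changes: each number is an electronic reaction energy at B3LYP-D3(BJ)/def2-SVP; either member's reaction energy is a difference between the reactant and the product, each at its lowest located minimum: right-hand side less left-hand side.

In the gas phase the reaction energy of the 4-chlorophenyl member is -6.0 kcal/mol and that of the (trimethylsilyl)methyl member -6.1 kcal/mol; the two differ by 0.1 kcal/mol: too close to call.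

Taken in a conductor-like polarizable continuum model of toluene, the reaction energy is -6.7 kcal/mol in the 4-chlorophenyl member's case and -8.0 kcal/mol in the (trimethylsilyl)methyl member's; the (trimethylsilyl)methyl member's reaction energy is the lower of the two, by 1.3 kcal/mol.

Subtracting the 4-chlorophenyl member's reaction energy from the (trimethylsilyl)methyl member's gives the energy of a formal exchange: the (trimethylsilyl)methyl member's reaction forwards, the 4-chlorophenyl member's backwards.

From the gas phase to the conductor-like model of toluene, -0.7 kcal/mol is the shift of the 4-chlorophenyl member's reaction energy and -1.9 kcal/mol that of the (trimethylsilyl)methyl member's: the difference goes from -0.1 kcal/mol to -1.3 kcal/mol, a change of 1.2 kcal/mol.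

Within the class (168 counted pairs from 147 reactions), this change of medium shifts a reaction energy by 1.0 kcal/mol and the difference within a pair by 0.6 kcal/mol, median sizes; in eight pairs out of ten the difference changes by at most 1.2 kcal/mol; ranking is possible in the gas phase for 107 pairs: in the conductor-like model of toluene the ranking comes out the same in 95, opposite in none, too close to call in 12; this pair is one of the pairs counted for the class.

Given a further pair from this class, carry the difference in the gas phase over unchanged; eight times out of ten the difference in the conductor-like model of toluene lies within 1.2 kcal/mol of that; of the 107 ranked pairs the ranking survives in 95; a difference changes by 0.6 kcal/mol in the median, a reaction energy on its own shifts by 1.0 kcal/mol: more, though not twice as much; the 1.2 kcal/mol reflects how the differences scatter, not how accurate the continuum model is.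

This pair: a change of 1.2 kcal/mol in the difference, within the 1.2 kcal/mol that covers eight pairs in ten; no ranking can be given in the gas phase; in the conductor-like model of toluene the (trimethylsilyl)methyl member is the lower.

How often such an estimate holds was counted on some computed cases of the class; for further cases it may hold less often.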